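What is the barrier of the step `Brc1ccc([C:9]2=[CH:4][CH:7]=[CH:1][CH2:3][S:2]2)cc1>>Brc1ccc([C:9](/[CH:4]=[CH:7]\[CH:1]=[CH2:3])=[S:2])cc1`, and what does its transition state look like?

The forecaster thought that this opening should lead uphill. As drawn, from left to right, this step is a six-electron ring opening of a 2H-thiopyran, in which the bond from sulfur to the saturated ring carbon breaks, to an open-chain thiocarbonyl compound with a cis middle double bond.

The drawing gives the starting point. The reactant is a six-membered ring of one sulfur and five carbons, and one ring carbon carries a phenyl ring with a bromine in the para position. In the labels, S2 is bound to C9 and to the methylene carbon C3. C9 bears the bromophenyl group, one double bond joins C9 to C4, and another joins C7 to C1. Across the step, S2-C3 breaks. S2-C9 rises to a double bond, C7-C4 rises to a double bond and C3-C1 rises to a double bond. C1-C7 drops to a single bond and C4-C9 drops to a single bond. The open chain thus has a thiocarbonyl carbon C9 at one end, still bearing the aryl ring, and a methylene carbon C3 at the other.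

The forecaster reasoned that a carbon-sulfur double bond was a poor bond compared with the two single bonds it replaces. It reasoned that the conjugation gained along the chain and into the bromophenyl ring would not repay the lost ring and the weak thiocarbonyl. The forecaster expected the aryl group on C9 to ease the barrier a little by stabilising the developing thiocarbonyl. The forecaster concluded that the step should be endergonic and that the transition state should therefore be late. S2-C3 would then be largely broken at the saddle point, beyond the midpoint of its stretching. The forecaster assumed an ordinary single bond length for S2-C3 in the reactant, and it expected a stretch to suit a late saddle point. The forecaster judged the height of the barrier by comparison with openings of other six-membered heterocycles that would lead to a weak double bond at the heteroatom.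

Now to the calculation. The path runs in one stage, and the saddle point carries a single imaginary frequency of 287i cm-1.

Unless something else is named, barriers are counted from the reactant at its lowest located minimum and given in free energy (low modes after Grimme, 1 M), in the gas phase, at B3LYP-D3(BJ)/def2-TZVP//B3LYP-D3(BJ)/def2-SVP. The energy balance of the step comes out as a 12.5 kcal/mol reaction energy in free energy (low modes after Grimme, 1 M) between the reactant and the product, each at its lowest located minimum at B3LYP-D3(BJ)/def2-TZVP//B3LYP-D3(BJ)/def2-SVP in the gas phase. For the climb, the calculation gives a barrier of 25.0 kcal/mol in free energy (low modes after Grimme, 1 M) above the reactant at its lowest located minimum at B3LYP-D3(BJ)/def2-TZVP//B3LYP-D3(BJ)/def2-SVP in the gas phase. The blind forecast of 30.0 kcal/mol for the barrier in free energy (low modes after Grimme, 1 M) above the reactant at its lowest located minimum at B3LYP-D3(BJ)/def2-TZVP//B3LYP-D3(BJ)/def2-SVP in the gas phase lies 5.0 kcal/mol over the calculated value.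

The geometry comes next. Bond orders are Wiberg bond orders in the IAO basis and charges are IAO charges, at B3LYP-D3(BJ)/def2-SVP. The optimised structures have S2-C3 at 1.83 Å at the reactant end of the path and S2-C3 at 2.60 Å at the transition state. As for that distance, the forecast of 2.45 Å for S2-C3 is 0.15 Å shorter than the calculated value and counts as a hit.

The two atoms of this bond also carry charges. Sulfur appears as S2 with a charge of 0.16 e at the reactant end of the path and then as S2 with a charge of -0.05 e at the transition state. Its carbon partner appears as C3 with a charge of -0.31 e at the reactant end of the path and then as C3 with a charge of -0.20 e at the transition state.

The saddle point has S2-C3 with a bond order of 0.32, S2-C9 with a bond order of 1.51 and C3-C1 with a bond order of 1.57. Around the remainder of the ring stand C7-C4 with a bond order of 1.49, C1-C7 with a bond order of 1.32 and C4-C9 with a bond order of 1.30. S2-C3 stands at 73% of its change in bond order. On the position of the saddle point along the path, the blind forecast that the transition state would be late holds: this is a late transition state.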